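You begin with the groups at the reacting atoms in this reaction: `N#Cc1cccc(-c2ccc[c:9]([N:6]=[N+:8]=[N-:2])[n:7]2)c1>>N#Cc1cccc(-c2ccc[c:9]3[n:6][n:8][n:2][n:7]23)c1`.

The step drawn here, read from left to right, is an azide-tetrazole ring closure.

What do you find at those atoms in the reactant? C9 is a carbon of a pyridine ring and bears the azide group, a chain of three nitrogens running N6, N8, N2. Its ring neighbour N7 is the pyridine nitrogen. On the other side of N7, the next ring carbon bears an aryl group: a benzene ring with a cyano group meta to the link between the two rings.

Now look along the azide chain. N6 is joined to C9, N8 in the middle is drawn with a formal positive charge, and the terminal N2 is drawn with a formal negative charge. Which bond is new? N7-N2 forms, and it is the one new bond of the step.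

What does that bond make? The product, `N#Cc1cccc(-c2ccc[c:9]3[n:6][n:8][n:2][n:7]23)c1`, has a five-membered ring of four nitrogens and one carbon, fused to a six-membered ring, and the two rings share one carbon and one nitrogen. N7 now has three neighbours, all of them ring atoms, and the drawing of the product carries no formal charges. What of the azide bonds? N8-N2 is drawn double in the reactant and is a ring bond in the product. C9-N6 is drawn single in the reactant and is likewise a ring bond in the product.

All barriers rest on electronic energies from B3LYP-D3(BJ)/def2-SVP; every structure stays as optimised in the gas phase; a solvent model changes the energy alone; every barrier is taken from the reactant at its lowest located minimum.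

For this step the calculation gives a barrier of 21.3 kcal/mol in the gas phase and of 20.6 kcal/mol in a conductor-like polarizable continuum model of toluene; that makes a shift of -0.7 kcal/mol.

With 414 steps of this class counted, eight of ten shifts lie from -0.9 kcal/mol to -0.2 kcal/mol, around a median of -0.6 kcal/mol; this step, itself counted, lies within that span.

With a further step of the class in view, the barrier in the conductor-like model of toluene is estimated as the one in the gas phase less 0.6 kcal/mol; the margin that goes with the estimate is 0.4 kcal/mol, the farthest that the span runs from its median; that margin is on the change of medium alone; at 0.4 kcal/mol the margin is over half of the median's 0.6 kcal/mol: the rule says which way the barrier shifts rather than how far.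

This step's barrier by the rule is 21.3 kcal/mol less 0.6 kcal/mol, which is 20.7 kcal/mol; computed in the conductor-like model of toluene, the barrier is 20.6 kcal/mol, and that leaves 0.1 kcal/mol, inside the margin; without the 0.6 kcal/mol of the rule the gap is 0.7 kcal/mol.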